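Start with the structures on the board: `C[C:1](C)(C#N)[C:6](=[O:4])[N-:7][Br:3]>>C[C:1](C)(C#N)[N:7]=[C:6]=[O:4].[Br-:3]`. What sits around the reacting atoms? C1 carries two methyl groups and a cyano group and is bonded to C6, the carbonyl carbon. C6 also holds O4 and N7, and N7 bears the negative charge and the bromine, Br3.

The step drawn here, read from left to right, is a Hofmann rearrangement of an N-haloamide anion to an isocyanate and a halide ion.

Now compare the two sides and work out what has to change. C1-N7 forms, C1-C6 breaks and N7-Br3 breaks, with Br3 leaving as bromide, while C6-N7 rises to a double bond. You can see that C1, with its three groups, changes partner from C6 to N7. That leaves you with open questions. Does the bromide go before C1 reaches N7, or does everything happen in one go? How far has each bond come at the saddle point? And where does the negative charge travel?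

Take the geometry. You begin with C1-C6 measuring 1.58 Å at the reactant end of the path and N7-Br3 measuring 1.94 Å. The saddle point shows C1-N7 at 2.24 Å and C1-C6 at 1.96 Å and N7-Br3 at 2.47 Å at the transition state. A note on terms before we go on: the bond orders are of Wiberg's kind, in the IAO basis and the charges are IAO charges, at B3LYP-D3(BJ)/ma-def2-SVP (with p functions on hydrogen).

How many stages are there? The path runs in one stage. Which bond moves first? Along the path N7-Br3 changes before C1-N7, and along the path C1-C6 changes before C1-N7. How far has each one come? N7-Br3 has covered 59% of the way to its product bond order at the transition state; C1-C6 has covered 55% of the way to its product bond order; C1-N7 has covered 21% of the way to its product bond order. Where does that put the saddle point? The saddle point is central, and the three forming and breaking bonds have made 45% of their change in bond order on average at the transition state.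

Now the charge. On the bromine, compare a charge of -0.07 e on Br3 at the reactant end of the path with a charge of -0.60 e on Br3 at the transition state. On the nitrogen, set a charge of -0.57 e on N7 at the reactant end of the path beside a charge of -0.38 e on N7 at the transition state.

Only now do we turn to energies, and here is the convention: the setting, unless another is named: electronic energy, ωB97M-V/def2-TZVP//B3LYP-D3(BJ)/ma-def2-SVP (with p functions on hydrogen), a conductor-like polarizable continuum model of water, with a barrier measured from the reactant at its lowest located minimum; the geometries were optimised in that medium too. How high is the climb? The calculation gives a barrier of 26.1 kcal/mol above the reactant at its lowest located minimum, in electronic energy at ωB97M-V/def2-TZVP//B3LYP-D3(BJ)/ma-def2-SVP (with p functions on hydrogen) in a conductor-like polarizable continuum model of water. And where does the step end? It comes out at a -33.8 kcal/mol reaction energy between the separate, relaxed molecules of the two sides, in electronic energy at ωB97M-V/def2-TZVP//B3LYP-D3(BJ)/ma-def2-SVP (with p functions on hydrogen) in a conductor-like polarizable continuum model of water.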